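Trust the drawing and nothing else yet. Begin at the reactant end of the path, with the step as drawn: `C[C:4]1=[C:8](Cc2ccccc2)[CH2:9]O[CH2:5]1>>C[c:4]1[c:8](Cc2ccccc2)[cH:9]o[cH:5]1.[H][H]`. The left-hand structure is a ring of five atoms: C4, C8, C9, the oxygen and C5. C4 and C8 share the double bond of the ring. C4 carries a methyl group and C8 a benzyl group. C9 and C5 flank the oxygen, and each of them carries two hydrogens, of which the one that leaves is called H9 on C9 and H5 on C5. As drawn, from left to right, this step is a loss of dihydrogen from a five-membered ring (a 1,4-elimination across the ring). Three bonds are marked: H9-C9 breaks, C5-H5 breaks, and H9-H5 forms. On the right, the ring still has five atoms, the oxygen is still bonded to C9 and C5, and each of those two carbons keeps one hydrogen. H9 and H5 sit on different carbons, with the oxygen between those carbons.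

A sceptic wants distances and energies as well, and each with its yardstick. Bond orders are Wiberg bond orders in the IAO basis. What follows is electronic energy at B3LYP-D3(BJ)/def2-SVP in the gas phase wherever nothing else is named, with each barrier counted from the minimum at the reactant end of the path. Take H9 and H5: how far apart do they stand at the start of the stretch where bonds change, and how firmly do C9 and C5 hold them? 1% into the stretch of the path in which the bonds change, the electronic energy at B3LYP-D3(BJ)/def2-SVP in the gas phase stands at 21.8 kcal/mol above the minimum at the reactant end of the path; H9-H5 is 1.68 Å long (bond order 0.04), H9-C9 is 1.17 Å long (0.87), C5-H5 is 1.16 Å long (0.87).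

Where on the path does the transition state lie? The transition state lies at 37% of the stretch of the path in which the bonds change. How high does that point stand? The calculation puts it at a 50.2 kcal/mol barrier in electronic energy above the minimum at the reactant end of the path at B3LYP-D3(BJ)/def2-SVP in the gas phase. Beside that figure belongs a 53.1 kcal/mol barrier in electronic energy above the minimum at the reactant end of the path at ωB97M-V/def2-TZVP//B3LYP-D3(BJ)/def2-SVP in the gas phase.

Do H9-C9 and C5-H5 change together or one after the other? Along the path H9-C9 and C5-H5 change together. Is either of the two further along at the transition state? At the transition state, H9-C9 and C5-H5 are about equally far along. And how far have all three marked bonds come there, counted in bond order? The three forming and breaking bonds have made 47% of their change in bond order at the transition state, on average: by that measure (under 40% early, over 60% late) it is central; where it lies on the way, in per cent of the stretch, is another measure. Along the path the bonds change in one stage.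

What remains of H9-C9 and C5-H5 past the transition state, and how tight is H9-H5 by then? 48% into the stretch of the path in which the bonds change, the electronic energy at B3LYP-D3(BJ)/def2-SVP in the gas phase stands at 47.3 kcal/mol above the minimum at the reactant end of the path; H9-H5 is 0.92 Å long (bond order 0.61), H9-C9 is 1.63 Å long (0.29), C5-H5 is 1.62 Å long (0.29). The point at 48% of that stretch is not the path's end: its energy stands 36.0 kcal/mol above the minimum at the product end of the path. The step carries a reaction energy of 11.3 kcal/mol in electronic energy between the minima at the two ends of the path at B3LYP-D3(BJ)/def2-SVP in the gas phase.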